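`CCOC(=O)[C:2]#[N+:1][S-:7].CS[CH:5]=[CH2:8]`

Step notes, starting with the groups at the reacting atoms: an ethyl ester group sits on C2, the carbon end of the nitrile sulfide, a methylthio group sits on C5 of methyl vinyl sulfide, and C8 is that alkene's unsubstituted methylene end: `CCOC(=O)[C:2]#[N+:1][S-:7].CS[CH:5]=[CH2:8]>>CCOC(=O)[C:2]1=[N:1][S:7][C@@H:5](SC)[CH2:8]1`. The step drawn here, read from left to right, is a 1,3-dipolar cycloaddition of a nitrile sulfide to an alkene. The left side holds two molecules. In the nitrile sulfide, C2 is triple-bonded to N1, N1 carries the formal plus charge, and S7, bonded to N1, carries the formal minus charge. C2 has no hydrogen, and its other neighbour is the ester carbonyl carbon. In methyl vinyl sulfide, C5 and C8 share the double bond; C5 also bears one hydrogen and the methylthio sulfur, and C8 bears two hydrogens. The right side holds one neutral molecule with a five-membered ring made of C2, N1, S7, C5 and C8. C2-C8 forms, and S7-C5 forms. C8-C5 drops to a single bond. C2-N1 is drawn triple on the left and double on the right. No bond between labelled atoms is gone outright. C5 is a stereocentre in the product, drawn with one defined configuration. The geometries come from B3LYP-D3(BJ)/def2-SVP and stay the same at both levels; all energies are electronic energies in the gas phase; a reaction energy is the difference between the separate, relaxed molecules of the two sides. This step's reaction energy reads -51.2 kcal/mol at B3LYP-D3(BJ)/def2-SVP and -47.9 kcal/mol at B3LYP-D3(BJ)/def2-TZVP; the shift is +3.3 kcal/mol. For this class (792 counted steps), shifts run from +2.7 kcal/mol to +4.7 kcal/mol in eight cases of ten, with a median of +3.6 kcal/mol; among those counted, this step lies inside that span. With a further step of this class in hand, its reaction energy at B3LYP-D3(BJ)/def2-SVP plus 3.6 kcal/mol stands for the one at B3LYP-D3(BJ)/def2-TZVP, usually to within 1.1 kcal/mol, as far as that span reaches from the median; such a margin covers the move from one level to the other and says nothing of the error left at the second. For this step the rule yields -51.2 kcal/mol plus 3.6 kcal/mol, that is -47.6 kcal/mol, against -47.9 kcal/mol at B3LYP-D3(BJ)/def2-TZVP; the difference, 0.3 kcal/mol, is inside the margin.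

How often such an estimate holds was counted on some computed cases of the class; for further cases it may hold less often.

On the same geometries the more reliable ωB97M-V/def2-TZVP gives this step a reaction energy of -59.6 kcal/mol.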